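Let me read what is drawn: `CC1=C([C@H](Cc2ccccc2)[OH:6])C(C)(C)CCC1.CN(C)c1cc[n+:1]([C:9](C)=O)cc1.CC(=O)[O-:2]>>CC1=C([C@H](Cc2ccccc2)[O:6][C:9](C)=O)C(C)(C)CCC1.CC(=O)[OH:2].CN(C)c1cc[n:1]cc1`.

The forecaster thought of one concerted but asynchronous event. It pictured the acetate pulling H6 from the hydroxyl group and O6 attacking C9 in that same event. It expected the pyridine to leave as C9-N1 breaks. The forecaster expected a structure close to a tetrahedral adduct at the top of the barrier.

Barrier next. The forecaster pictured a tight ion pair between the acetate and the charged ring. The forecaster reasoned that this attraction must be partly given up. The acetyl dimethylaminopyridinium should be a very strong electrophile, and the dimethylamino group should weaken it only moderately. The hydroxyl group should be aligned by its contact with the acetate. The forecaster reasoned that both points should keep the intrinsic barrier down. The forecaster reasoned that the ring alkene, the gem-dimethyl group and the benzyl arm around O6 should raise the barrier and hinder the approach of the acyl group.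

Lengths next. C9 should be pyramidalised with both partners partly bonded. Proton transfer to the acetate should give O6 alkoxide character and should allow attack at a long O6-C9 distance. C9-N1 should be clearly stretched with the pyridine partly attached. The forecaster judged the pyridine a good leaving group and expected C9-N1 to lengthen readily.

Now I leave the forecast and go to the calculation.

What happens here is an acyl transfer from an acyl pyridinium ion to an alcohol, with a carboxylate taking the proton.

I fix what is drawn. O6 carries H6 in the substrate. C9 is bonded to N1 in the acetyl dimethylaminopyridinium. O6-C9 and H6-O2 form. C9-N1 and O6-H6 break.

I fix the terms before any energy: the measure is gas-phase electronic energy, from the minimum at the start of the path; at the reactant end the molecules form a single complex. The neural network potential OrbMol v2 supplied both geometries and energies. The potential aims to copy ωB97M-V/def2-TZVPD. The electronic energies were corrected by a small network taught on similar steps at the potential's target DFT level. For the bonds, GFN2-xTB gave the Wiberg bond orders.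

I take the energies now. The step carries a reaction energy that comes to -13.8 kcal/mol, between the path's two minima, with the products together as one complex. For its height, the step has a barrier of 12.5 kcal/mol. The blind guess of 13.0 kcal/mol for the barrier turned out 0.5 kcal/mol too high. The start is one located arrangement of the partners, in one conformer, which need not be the lowest.

I go bond by bond, and I begin with the proton. The reactant has an O6-H6 distance of 0.99 Å at the path's reactant end, and the saddle point has O6-H6 of length 1.22 Å in the transition structure. On the acetate side the saddle point shows H6-O2 at 1.20 Å in the transition state. The product shows H6-O2 of length 0.98 Å at the end of the path. I read the two bonds to H6 by order: O6-H6 with a bond order of 0.39 in the transition structure and H6-O2 with a bond order of 0.43.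

Now the bond to the acyl carbon. The product shows an O6-C9 separation of 1.36 Å at the product end of the path. The saddle point has O6-C9 with a bond order of 0.43. Its geometry gives an O6-C9 separation of 1.83 Å at the saddle. The guess of 1.75 Å for O6-C9 turned out 0.08 Å too short.

I finish with the ring nitrogen. The reactant shows C9-N1 measuring 1.47 Å at the start of the path. The saddle point has C9-N1 with a bond order of 0.77. Its geometry gives C9-N1 of length 1.56 Å in the transition state. The forecast of 1.65 Å for C9-N1 lay 0.09 Å too long. Zero-point energy is left out of the electronic energies, and a hydrogen moves in this step. The path ends with the pyridine off the carbon, and a shallow adduct in between cannot be ruled out at the reference level.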